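`[N-:3]=[N+:2]=[O:6].C[C:9](C1CCCC1)=[CH2:4]>>C[C@:9]1(C2CCCC2)[N:3]=[N:2][O:6][CH2:4]1`

`[N-:3]=[N+:2]=[O:6].CC(C)(C)OC(=O)[C:9](C)=[CH2:4]>>CC(C)(C)OC(=O)[C@@:9]1(C)[N:3]=[N:2][O:6][CH2:4]1`

Taken from left to right as drawn, each of the two reactions is a 1,3-dipolar cycloaddition of nitrous oxide to an alkene.

Both reactions share one molecule on the left-hand side, nitrous oxide, a chain of N3, N2 and O6 with N2 at its centre. The second molecule on the left-hand side is in both cases an alkene whose double bond C4-C9 joins a methylene end, C4, to C9, and C9 also bears a methyl group. On the right-hand side of each reaction stands one molecule, a five-membered ring that runs N3, N2, O6, C4, C9 and back to N3. This ring has two bonds that the left-hand side does not have: O6-C4 and N3-C9 form. Two double bonds of the left-hand side are gone: O6-N2 drops to a single bond, and C4-C9 drops to a single bond. The one group that is changed stands on C9. In the cyclopentyl member it is a cyclopentyl ring, bonded to C9 through a ring carbon; in the tert-butoxycarbonyl member it is the tert-butoxycarbonyl group, bonded to C9 through its carbonyl carbon. On the left-hand side the group sits on an alkene carbon whose bonds change; on the right-hand side it sits on that atom as a ring carbon bonded to N3 and C4.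

Structures are not part of the comparison: reactants and products are those of B3LYP-D3(BJ)/def2-SVP, and so are the harmonic frequencies; a reaction energy is, for both members, the difference between the separate, relaxed molecules of the two sides, left-hand side subtracted from right-hand side; the reaction energies compared come from the single level B3LYP-D3(BJ)/def2-SVP, for the gas phase; lower means further towards the negative; at 1.0 kcal/mol or less apart, two reaction energies are too close to call; in the free energies the temperature is 298.15 K and each molecule is an ideal gas at 1 atm; two molecules end as one in both reactions: translation and rotation are given up for vibration, a loss of entropy that the free energy counts and the electronic energy does not.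

In electronic energy, -9.5 kcal/mol is computed as the reaction energy of the cyclopentyl member, -4.1 kcal/mol as that of the tert-butoxycarbonyl member; the difference comes to 5.4 kcal/mol, and the lower value belongs to the cyclopentyl member.

Taken in free energy, the reaction energy is 6.3 kcal/mol in the cyclopentyl member's case and 9.7 kcal/mol in the tert-butoxycarbonyl member's; the difference comes to 3.4 kcal/mol, and the lower value belongs to the cyclopentyl member.

On paper, the tert-butoxycarbonyl member's reaction forwards and the cyclopentyl member's backwards add up to an exchange, whose energy is the tert-butoxycarbonyl member's reaction energy less the cyclopentyl member's.

On going from electronic energy to free energy the reaction energy of the cyclopentyl member shifts by +15.8 kcal/mol, the one of the tert-butoxycarbonyl member by +13.8 kcal/mol; the difference was +5.4 kcal/mol and becomes +3.4 kcal/mol: a change of 2.0 kcal/mol.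

In this class, where 242 pairs of 211 reactions are counted, 0.4 kcal/mol is the median size of a difference's change, 14.5 kcal/mol that of a reaction energy's shift; in eight pairs out of ten the change is 0.9 kcal/mol or less; ranking is possible in electronic energy for 177 pairs: in free energy the ranking comes out the same in 162, opposite in none, too close to call in 15; the pairs counted for the class include this pair.

For one more pair from the class, take the difference as it stands in electronic energy and use that value in free energy: eight pairs out of ten stay within 0.9 kcal/mol; of the 177 ranked pairs the ranking survives in 162; one reaction energy alone shifts by 14.5 kcal/mol in the median, at least double the 0.4 kcal/mol of a difference; what is measured is the change of the kind of energy, not the error of the harmonic treatment.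

The rule, applied to this pair, misses by 2.0 kcal/mol, outside the 0.9 kcal/mol allowed; in electronic energy as in free energy, the lower reaction energy belongs to the cyclopentyl member.

How often such an estimate holds was counted on some computed cases of the class; for further cases it may hold less often.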